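What can be read off the drawing before anything is computed? The step as drawn is `Br[C:8]#[N+:4][O-:1].C/[N:2]=[CH:3]/c1cccc(OC(F)(F)F)c1>>C[N:2]1[C:8](Br)=[N:4][O:1][C@@H:3]1c1cccc(OC(F)(F)F)c1`. Partner A is `[O-:1][N+:4]#[C:8]Br`, which bears O1, N4 and C8, and partner B is `C/[N:2]=[CH:3]/c1cccc(OC(F)(F)F)c1`, which bears N2 and C3. A bromine atom sits on C8, N4 carries a formal positive charge and O1 a formal negative one, and these three atoms form an open chain with O1 and C8 at its ends. In partner B, a methyl group sits on N2, while C3 bears one hydrogen and a benzene ring, and that ring carries a trifluoromethoxy group. N2 and C3 are joined by a double bond.

The step drawn here, read from left to right, is a 1,3-dipolar cycloaddition of a nitrile oxide to an imine.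

Two bonds form, C8-N2 and O1-C3, and the product has a five-membered ring of O1, N4, C8, N2 and C3. N2-C3 drops to a single bond. C8-N4 is drawn triple in partner A and double in the product. What has to be known now? How long are the two new contacts at the transition state, how much bonding do they already hold, and where does that point lie between the two ends?

The optimised structure has lengths of 2.04 Å for C8-N2 and 2.54 Å for O1-C3 at the transition state. The product end of the path has a C8-N2 distance of 1.38 Å at the product end of the path and an O1-C3 distance of 1.42 Å. Distances alone leave the bonding open. The charges are IAO charges and the bond orders are of Wiberg's kind, in the IAO basis, at B3LYP-D3(BJ)/def2-SVP. On that measure the transition state has a C8-N2 bond order of 0.31 at the transition state and an O1-C3 bond order of 0.13. The old bonds of the two partners stand at a C8-N4 bond order of 2.06, an N2-C3 bond order of 1.68 and an O1-N4 bond order of 1.38.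

How far along the whole path is each new bond? C8-N2 has made 27% of its change in bond order, and O1-C3 has made 13% of its change in bond order. And the point as a whole? On average the two forming bonds stand at 20% of their change in bond order, and this is an early transition state.

Only now comes the question of height. For the energies, energies are given in free energy (low modes after Grimme, 1 atm) at ωB97M-V/def2-TZVP//B3LYP-D3(BJ)/def2-SVP in the gas phase and a barrier is counted from the complex of the two partners, unless something else is named. The calculation finds a barrier that comes to 15.2 kcal/mol above the complex of the two partners, in free energy (low modes after Grimme, 1 atm) at ωB97M-V/def2-TZVP//B3LYP-D3(BJ)/def2-SVP in the gas phase.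

What does it cost to bend each partner into shape, and what does their contact pay back? The 15.2 kcal/mol of electronic energy to distort partner A, the 2.2 kcal/mol of electronic energy to distort partner B and the electronic interaction energy of -14.5 kcal/mol between them add up to the barrier of 2.9 kcal/mol in electronic energy above the separated molecules at B3LYP-D3(BJ)/def2-SVP in the gas phase.

Where does the step end? Its path closes with a reaction energy that comes to -39.5 kcal/mol between the minima at the two ends of the path, in free energy (low modes after Grimme, 1 atm) at ωB97M-V/def2-TZVP//B3LYP-D3(BJ)/def2-SVP in the gas phase.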